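Cyano member: `N#CC/[C:5]([CH2:1]C#N)=[O+:9]/[O-:4]>>N#CC/[C:5](=[CH:1]\C#N)[O:9][OH:4]`

Methyl member: `CC/[C:5]([CH2:1]C)=[O+:9]/[O-:4]>>CC/[C:5](=[CH:1]\C)[O:9][OH:4]`

Each of the two reactions drawn here, read from left to right, is a 1,4-shift of a hydrogen from the syn alkyl group of a carbonyl oxide to its end oxygen.

Same core in the cyano member and the methyl member: C5 carries O9, and O9 carries the end oxygen O4, with a positive charge drawn on O9 and a negative one on O4. C1 is attached to C5 and holds H1. The bond changes are shared as well. H1-O4 forms and H1-C1 breaks. C1-C5 rises to a double bond, and C5-O9 drops to a single bond. The one group that differs is the one on C1: a cyano group in the cyano member, a methyl group in the methyl member. It sits directly on C1, the atom whose bond to H1 breaks. The other arm on C5 carries the same group on its own carbon, outside the reacting atoms. Each product is a vinyl hydroperoxide, its hydroperoxy group on C5.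

Both members' barriers are counted from the reactant at its lowest located minimum; at 1.0 kcal/mol or less a gap counts as too close to call; no structure is optimised anew in the solvent model: the geometries are the gas-phase ones; every barrier below is an electronic energy at B3LYP-D3(BJ)/def2-SVP.

The cyano member comes to a barrier of 11.1 kcal/mol in the gas phase, the methyl member to one of 15.8 kcal/mol, a gap of 4.7 kcal/mol with the cyano member as the lower.

In a conductor-like polarizable continuum model of toluene one finds a barrier of 11.8 kcal/mol for the cyano member and of 17.4 kcal/mol for the methyl member; the gap is 5.6 kcal/mol, and the lower barrier is the cyano member's.

The barriers move by +0.7 kcal/mol for the cyano member and by +1.6 kcal/mol for the methyl member between the gas phase and the conductor-like model of toluene; the methyl member's barrier less the cyano member's makes a gap of +4.7 kcal/mol before the change and of +5.6 kcal/mol after, a move of 0.9 kcal/mol.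

With 82 pairs of 38 reactions of this class counted, a single barrier moves by a median of 1.1 kcal/mol, the gap of a pair by a median of 0.4 kcal/mol, signs left aside; eight of ten gaps stay within 1.0 kcal/mol; the order that is called in the gas phase, in 54 pairs, stands in the conductor-like model of toluene in 48, is turned round in none and is too close to call in 6; this pair is one of those counted.

When a further pair of the class is taken up, what the gap is in the gas phase serves as the estimate in the conductor-like model of toluene, and eight of ten stay within 1.0 kcal/mol of that; a barrier by itself moves by 1.1 kcal/mol in the median, at least twice as far as a gap (0.4 kcal/mol); these numbers leave aside how near the continuum model comes to the truth.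

Worked on this pair: a move of 0.9 kcal/mol, within the allowance of 1.0 kcal/mol; the order of the two holds, with the cyano member the lower in the gas phase as in the conductor-like model of toluene.

How often such an estimate holds was counted on some computed cases of the class; for further cases it may hold less often.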